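`CC(C)O/[CH:5]=[CH:9]\[CH2:7][O:4][C:1]#[N:3]>>CC(C)O[C@@H:5]([CH:9]=[CH2:7])[N:3]=[C:1]=[O:4]`

`N#CC/[CH:5]=[CH:9]\[CH2:7][O:4][C:1]#[N:3]>>N#CC[C@@H:5]([CH:9]=[CH2:7])[N:3]=[C:1]=[O:4]`

Taken from left to right as drawn, the one reaction is a [3,3]-sigmatropic rearrangement of an allylic cyanate or thiocyanate to an isocyanate or isothiocyanate and so is the other.

One group is exchanged between the two structures: C5 bears an isopropoxy group, bound through its oxygen, in the isopropoxy member, and a cyanomethyl group, bound through its methylene carbon, in the cyanomethyl member. Each left-hand side is an open chain. Its cyanate unit has C1 triply bonded to N3 and singly bonded to O4, and O4 stands on the methylene carbon C7. C7 is joined to C9, which carries a double bond to C5. Each right-hand side is an open-chain isocyanate, with N3 doubly bonded to C1 and C1 doubly bonded to O4. There, C5 is a stereocentre bearing the exchanged group, a hydrogen, N3 and C9, and C7 is the terminal methylene end of a vinyl group. In both members the right-hand side has the new bond N3-C5, and O4-C7 is lost. C1-O4 rises to a double bond, C7-C9 rises to a double bond, and C9-C5 drops to a single bond. N3-C1 is triple on the left-hand side and double on the right-hand side. On both sides the exchanged group stands directly on C5, itself an atom whose bonds change.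

Two reaction energies within 1.0 kcal/mol of each other are too close to call; otherwise the more negative one is named as the lower; the four reaction energies are electronic energies, computed for the gas phase; both reaction energies are defined alike: the difference between the reactant and the product, each at its lowest located minimum, with the left-hand side subtracted; reactants and products keep the structures optimised at B3LYP-D3(BJ)/def2-SVP, at whichever level their energy is computed. The reaction energies at B3LYP/def2-SVP are -25.0 kcal/mol (the isopropoxy member) and -32.0 kcal/mol (the cyanomethyl member): the cyanomethyl member is lower in reaction energy by 7.0 kcal/mol. For the reaction energy at B3LYP-D3(BJ)/def2-SVP the calculation returns -25.0 kcal/mol for the isopropoxy member and -31.3 kcal/mol for the cyanomethyl member: the cyanomethyl member is lower in reaction energy by 6.3 kcal/mol. The cyanomethyl member's reaction energy less the isopropoxy member's equals the energy of an exchange on paper, in which the cyanomethyl member's reaction runs forwards and the isopropoxy member's backwards. Between B3LYP/def2-SVP and B3LYP-D3(BJ)/def2-SVP the shifts in reaction energy are 0.0 kcal/mol for the isopropoxy member, +0.7 kcal/mol for the cyanomethyl member; with its sign, the difference is -7.0 kcal/mol before and -6.3 kcal/mol after the change, 0.7 kcal/mol apart. Within the class (206 counted pairs from 148 reactions), this change of level shifts a reaction energy by 1.0 kcal/mol and the difference within a pair by 0.7 kcal/mol, median sizes; in eight pairs out of ten the difference changes by at most 1.4 kcal/mol; a lower member can be named at B3LYP/def2-SVP in 144 pairs: at B3LYP-D3(BJ)/def2-SVP the same member is lower in 125, the other in none, and the call is too close in 19; that count includes this pair. On a further pair from this class, the difference at B3LYP/def2-SVP is kept as the estimate at B3LYP-D3(BJ)/def2-SVP, with 1.4 kcal/mol either way covering eight cases out of ten; the lower member stays the lower in 125 of 144 pairs that can be ranked; the 0.7 kcal/mol of a difference compares with 1.0 kcal/mol for a reaction energy on its own: larger, though not double; what is measured is the change of level, not the error of either level. For this pair the rule is off by 0.7 kcal/mol, a miss within the 1.4 kcal/mol that covers eight pairs in ten; the ranking is the same both times: the cyanomethyl member lies lower at B3LYP/def2-SVP and at B3LYP-D3(BJ)/def2-SVP.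

How often such an estimate holds was counted on some computed cases of the class; for further cases it may hold less often.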